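`CS(=O)(=O)[N:3]=[N+:5]=[N-:1].C[C:6]#[C:7]c1cccc(C#N)c1`

I start at C7, the alkyne carbon where the group changes. Five groups stand there in turn: 3-cyanophenyl, 2-furyl, 3-furyl, isopropyl and oxazol-2-yl. C6, the other alkyne carbon, keeps its methyl group in every member. I write one member out in full: `CS(=O)(=O)[N:3]=[N+:5]=[N-:1].C[C:6]#[C:7]c1cccc(C#N)c1>>CS(=O)(=O)[n:3]1[n:5][n:1][c:6](C)[c:7]1-c1cccc(C#N)c1`. The partner is the same each time: `CS(=O)(=O)N=[N+]=[N-]`.

I read the labels. N3 carries the sulfonyl group, N5 stands in the middle of the chain of three nitrogens, and N1 is the free end. Two bonds form: N3-C7 and N1-C6. N3 ends up on the carbon with the varied group, and N1 on the carbon with the methyl group. The product is a ring of five atoms, three nitrogens and two carbons.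

Now I sort the groups as drawn. The 2-furyl, 3-furyl and oxazol-2-yl groups are rings of five atoms, each with one oxygen. The 3-cyanophenyl group is a ring of six carbons with a cyano group at the meta position. The isopropyl group, drawn here in `C[C:6]#[C:7]C(C)C`, has no ring: it is a saturated carbon bearing two methyl groups. So four members put a ring carbon on C7, and one puts a saturated carbon there. I look closer at the five-membered rings. In 2-furyl and oxazol-2-yl, the carbon bound to C7 has the ring oxygen as a neighbour. In oxazol-2-yl that carbon also has a ring nitrogen as its other neighbour. In 3-furyl, one carbon lies between it and the oxygen.

That is all the drawings give me. How high is the barrier for each group? Which other quantity changes along with it? I need energies now. The setting, unless another is named: electronic energy, ωB97M-V/def2-TZVP//B3LYP-D3(BJ)/def2-SVP, the gas phase, with a barrier measured from the complex of the two partners.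

I begin the count of barriers here: the lowest barrier in electronic energy above the complex of the two partners at ωB97M-V/def2-TZVP//B3LYP-D3(BJ)/def2-SVP in the gas phase in the series is 23.7 kcal/mol, for the isopropyl member. Among the ring groups, the barrier in electronic energy above the complex of the two partners at ωB97M-V/def2-TZVP//B3LYP-D3(BJ)/def2-SVP in the gas phase for the 3-cyanophenyl member, 27.2 kcal/mol, and that for the 2-furyl member, 26.5 kcal/mol, are about the same. Next comes a barrier for the oxazol-2-yl member of 27.0 kcal/mol in electronic energy above the complex of the two partners at ωB97M-V/def2-TZVP//B3LYP-D3(BJ)/def2-SVP in the gas phase. Then I reach a barrier for the 3-furyl member of 27.8 kcal/mol in electronic energy above the complex of the two partners at ωB97M-V/def2-TZVP//B3LYP-D3(BJ)/def2-SVP in the gas phase. Across the series I note a range of 4.1 kcal/mol between the lowest and the highest value of the barrier in electronic energy above the complex of the two partners at ωB97M-V/def2-TZVP//B3LYP-D3(BJ)/def2-SVP in the gas phase in the series.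

I take one quantity at a time, and I start with the energy between the two ends of the path. In rising order of the reaction energy in electronic energy between the minima at the two ends of the path at ωB97M-V/def2-TZVP//B3LYP-D3(BJ)/def2-SVP in the gas phase: the isopropyl member, -59.0 kcal/mol; the 2-furyl member, -56.4 kcal/mol, and the oxazol-2-yl member, -56.4 kcal/mol, and the 3-cyanophenyl member, -55.8 kcal/mol, about the same; the 3-furyl member, -54.6 kcal/mol. Does the reaction energy go along with the barrier here? Among the five members, in every pair that differs in both, the lower barrier in electronic energy above the complex of the two partners at ωB97M-V/def2-TZVP//B3LYP-D3(BJ)/def2-SVP in the gas phase goes with the lower reaction energy between the minima at the two ends of the path. I turn to the transition state itself.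

I fix my terms for this part: charges are IAO charges and bond orders are Wiberg bond orders in the IAO basis, at B3LYP-D3(BJ)/def2-SVP. How far have the two new bonds come? The transition state is early in all five members. I put two members side by side. On average the two forming bonds stand at 20% of their change in bond order at the transition state of the isopropyl member, while on average the two forming bonds stand at 23% of their change in bond order at the transition state of the oxazol-2-yl member.

One distance comes next, N3-C7. In rising order of the length of N3-C7 at the transition state: the oxazol-2-yl member, 2.25 Å, and the 3-cyanophenyl member, 2.26 Å, about the same; the isopropyl member, 2.31 Å, and the 2-furyl member, 2.32 Å, and the 3-furyl member, 2.34 Å, about the same. N3 is also the atom to check for charge. In rising order of the charge on N3 at the transition state: the 3-furyl member, -0.49 e, and the isopropyl member, -0.49 e, and the 2-furyl member, -0.48 e, and the 3-cyanophenyl member, -0.48 e, about the same; the oxazol-2-yl member, -0.45 e.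

My last question: how evenly do the two bonds change? The two furyl members give a synchronicity of 0.77 at the transition state of the 2-furyl member and a synchronicity of 0.75 at the transition state of the 3-furyl member. The other three give a synchronicity of 0.82 at the transition state of the isopropyl member, a synchronicity of 0.84 at the transition state of the 3-cyanophenyl member and a synchronicity of 0.85 at the transition state of the oxazol-2-yl member.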